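The bonds to be made and broken in `O=[C:2]1[CH2:9]C[C@@H:5]1[CH3:8]>>[CH4:8].O=[C:2]=[C:5]1C[CH2:9]1` are these: C8-H5 and C5-C9 form, while C5-H5, C9-C2 and C8-C5 break.

Go through the drawing atom by atom. The starting ketone has a four-membered ring: C2 carries the carbonyl oxygen, C9 and an unlabelled methylene link it round to C5, and C5 holds H5 and the methyl carbon C8. On the product side, C8 has taken H5 and stands alone as methane. The other product has a three-membered ring made of C5, C9 and the unlabelled methylene, with C2 outside that ring, attached to C5 and to the oxygen by double bonds. C5-C2 rises to a double bond. One molecule of starting material comes apart into two, and all of these changes belong to the same step, with one saddle point on the path between its two ends.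

Anyone planning around this step has a few plain questions. How high is the barrier? How far does that number differ from one level to another? And what energy separates the two ends of the path?

The saddle point and the minima on both sides were optimised at B3LYP-D3(BJ)/def2-SVP, and every other level here is a single point on those structures. The level is B3LYP-D3(BJ)/def2-SVP in the gas phase and the energies are given in electronic energy, unless something else is named; a barrier is counted from the minimum at the reactant end of the path. For this step the calculation gives a barrier of 87.5 kcal/mol in electronic energy above the minimum at the reactant end of the path at B3LYP-D3(BJ)/def2-SVP in the gas phase. Staying with the same basis set, the step shows a barrier of 86.9 kcal/mol in electronic energy above the minimum at the reactant end of the path at B3LYP/def2-SVP//B3LYP-D3(BJ)/def2-SVP in the gas phase. Changing both method and basis set, the same structures come out with a barrier of 89.2 kcal/mol in electronic energy above the minimum at the reactant end of the path at M06-2X/def2-TZVP//B3LYP-D3(BJ)/def2-SVP in the gas phase. The remaining level assigns the step a barrier of 90.5 kcal/mol in electronic energy above the minimum at the reactant end of the path at ωB97M-V/def2-TZVP//B3LYP-D3(BJ)/def2-SVP in the gas phase.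

Now the two ends of the path. The computed gap between them is a reaction energy of 35.8 kcal/mol in electronic energy between the minima at the two ends of the path at B3LYP-D3(BJ)/def2-SVP in the gas phase. Next in line comes a reaction energy of 33.9 kcal/mol in electronic energy between the minima at the two ends of the path at B3LYP/def2-SVP//B3LYP-D3(BJ)/def2-SVP in the gas phase. The third entry is a reaction energy of 32.9 kcal/mol in electronic energy between the minima at the two ends of the path at M06-2X/def2-TZVP//B3LYP-D3(BJ)/def2-SVP in the gas phase. The same two ends also carry a reaction energy of 38.0 kcal/mol in electronic energy between the minima at the two ends of the path at ωB97M-V/def2-TZVP//B3LYP-D3(BJ)/def2-SVP in the gas phase.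

What, then, is the size of each shift in the barrier, level by level? For the dispersion term, at B3LYP-D3(BJ)/def2-SVP, in electronic energy, the D3(BJ) dispersion term moves the barrier, counted from the minimum at the reactant end of the path, by 0.6 kcal/mol, which counts as about the same. Next, going from B3LYP-D3(BJ)/def2-SVP to M06-2X/def2-TZVP//B3LYP-D3(BJ)/def2-SVP, in electronic energy in the gas phase, raises the barrier, counted from the minimum at the reactant end of the path, by 1.7 kcal/mol. And for the remaining level, going from B3LYP-D3(BJ)/def2-SVP to ωB97M-V/def2-TZVP//B3LYP-D3(BJ)/def2-SVP, in electronic energy in the gas phase, raises the barrier, counted from the minimum at the reactant end of the path, by 3.0 kcal/mol.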